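`CS[C:1](=[S:8])[O:9][C@@H:5]1C(=O)CCC[CH2:2]1`

Take the bonds H2-S8, H2-C2 and C5-O9 and hold them against the reaction as drawn: `CS[C:1](=[S:8])[O:9][C@@H:5]1C(=O)CCC[CH2:2]1>>CS[C:1]([SH:8])=[O:9].O=C1CCC[CH:2]=[CH:5]1`. As drawn, from left to right, this step is a Chugaev elimination. What do you start from? A six-membered carbon ring that carries a ketone. C5 is the ring carbon next to the ketone carbon, and it bears O9. C2 is the ring methylene on the other side of C5, and it bears H2. O9 is joined to C1, which is double-bonded to S8 and also carries a methylthio group. Which of these bonds are made, and which are lost? H2-S8 is the one new bond to hydrogen, while H2-C2 and C5-O9 break. At the saddle point, H2, S8, C1, O9, C5 and C2 form a ring of six atoms. And what is new in the products? In the ring, C2-C5 rises to a double bond, which gives you a cyclohexenone. In the small molecule, O9-C1 rises to a double bond, C1-S8 drops to a single bond, and S8 now bears the former H2. Electronic energies in the gas phase, barriers from the reactant at its lowest located minimum; both levels on geometries from B3LYP-D3(BJ)/def2-SVP. This step's barrier is 37.7 kcal/mol at B3LYP-D3(BJ)/def2-SVP and 36.1 kcal/mol at B3LYP-D3(BJ)/def2-TZVP: it moves by -1.6 kcal/mol. Eight of ten of the 105 steps of its class computed alike show a move between -2.3 kcal/mol and -1.0 kcal/mol, with a median of -1.6 kcal/mol: this step lies inside that span. What carries over to a next step computed alike is the barrier at B3LYP-D3(BJ)/def2-SVP plus the class's median, with an allowance of 0.7 kcal/mol, as an estimate of the barrier at B3LYP-D3(BJ)/def2-TZVP: the sum lay that near in eight of ten or more of the steps counted. This step itself: 37.7 kcal/mol at B3LYP-D3(BJ)/def2-SVP against 36.1 kcal/mol at B3LYP-D3(BJ)/def2-TZVP, 1.6 kcal/mol apart; with the median added 36.1 kcal/mol, 0.0 kcal/mol apart: within the allowance. This step is itself among the 105 steps counted. With the geometries unchanged, a better level, ωB97M-V/def2-TZVP, gives this step a barrier of 44.6 kcal/mol.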